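How far along its path does the saddle point lie in this step, `CC(=O)O[c:9]1[cH:11]cc[c:7]([O:5][CH2:3][CH:6]=[CH2:2])[cH:1]1>>CC(=O)O[C:9]1=[CH:11]C=C[C:7](=[O:5])[C@@H:1]1[CH2:2][CH:6]=[CH2:3]`, and where does that place it among steps of its kind?

The bond to make is C1-C2 and the bond to break is O5-C3. Written plainly, the reactant is `C=CCOc1cccc(OC(C)=O)c1` and the product is `C=CC[C@H]1C(=O)C=CC=C1OC(C)=O`. The step drawn here, read from left to right, is a Claisen-type [3,3]-sigmatropic rearrangement of an allyl vinyl or allyl aryl ether, sulfide or amine.

Let us read the reactant atom by atom. It is a benzene ring with two oxygen substituents. C7 carries O5, and O5 carries the allyl chain: C3 is the methylene bonded to oxygen, C6 is the middle carbon, and C2 is the terminal methylene of the carbon-carbon double bond. C9 carries the other oxygen, which belongs to an acetate ester. C1 is the ring carbon between C7 and C9, and it bears one hydrogen. The carbon that receives the chain therefore has an oxygen-bearing carbon on each side. C11 is the ring neighbour of C9 on its other side, and it also bears one hydrogen.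

Now trace the change along the chain. C1-C2 forms and links the terminal carbon of the allyl chain to the ring. O5-C3 breaks and parts O5 from the chain. C7-O5 rises to a double bond, and C7 becomes a ketone carbon. C3-C6 rises to a double bond and C6-C2 drops to a single bond. C3 is now the terminal methylene, and the chain is attached to the ring through C2, its other end. In the ring, C1-C7 and C9-C1 each drop to a single bond, while C11-C9 rises to a double bond. The acetate ester stays on C9.

The product is a six-membered carbon ring with a ketone at C7, a double bond between C9 and C11, and a further double bond between the two unlabelled ring carbons. C1 is drawn as a stereocentre, holding its hydrogen and the allyl chain.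

At the saddle point, C1, C2, C6, C3, O5 and C7 form a ring of six atoms with a chair shape, and C9-C1 and C11-C9 lie outside it.

At B3LYP-D3(BJ)/def2-SVP in the gas phase: electronic energies, counted from the minimum at the reactant end of the path; a bond's progress is the share made of its change in Wiberg bond order between the path's two ends. This step's barrier is 33.5 kcal/mol and its reaction energy +11.2 kcal/mol. The saddle point in numbers: C1-C2 2.21 Å (bond order 0.37) and O5-C3 2.16 Å (bond order 0.27). There the two forming and breaking bonds have come 55% of their way on the mean; in its class, 2,117 steps computed alike, the median is 44% and eight of ten lie between 37% and 54%: this step lies at the upper edge of that span, within a point of its end. Halved at the median of their reaction energies, -16.3 kcal/mol, these steps show a median of 41% at the saddle points of the more downhill half and of 46% in the other half: in this class the bonds have come less far at the saddle points of the more downhill steps; this step is of the less downhill half. The 87 classes computed alike, cut in three by their median reaction energies: in the most downhill third (-107.9 kcal/mol to -31.5 kcal/mol) the classes' saddle points lie at a median of 27%, in the middle third at 39%, in the third at the uphill end (-9.5 kcal/mol to +39.7 kcal/mol) at 51%; this step's class, at -16.3 kcal/mol, is of the middle third; for related steps textbooks know this direction, the more downhill the earlier the saddle point, as the Hammond postulate. A next step of this step's class has 10 points to allow for around the class's median: eight of ten or more of its steps keep within that; less far the more downhill that next step is.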